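Note to self on this chloride displacement case. The forecaster could see the drawn structures and which bonds change, and it could see no number of the calculation. Here is the step as drawn: `o1c2c(nc1N)cc(cc2)-c1c2[c:2](nc(nc2n(C(C)C)n1)N)[Cl:1].c1cc(F)cc[c:7]1[O-:9]>>c12nc(n[c:2](c2c(-c2cc3nc(oc3cc2)N)nn1C(C)C)[O:9][c:7]1ccc(F)cc1)N.[Cl-:1]`. In kind, the step is an attack by an anionic nucleophile on a halogen-bearing aromatic carbon.

Reading the drawing: the substrate has a six-membered ring with two nitrogens, fused to a five-membered ring with two nitrogens. An amino group stands on the ring carbon between the two nitrogens of the six-membered ring. C2 bears Cl1 and is bonded to a ring nitrogen. The 4-fluorophenoxide carries its negative charge on O9, which is bonded to C7. C2-O9 forms and C2-Cl1 breaks.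

The forecaster reasoned that the ring nitrogens would spread the incoming negative charge. It thought the amino group and the fused pyrazole would weaken that activation. It judged the phenoxide to be moderately reactive in the gas phase and chloride to be a good leaving group. It pictured a single transition state with no deep addition intermediate. It reasoned that reaching the attack geometry would give up binding between the partners and cost entropy. From these points the forecaster inferred a figure for the barrier. At the transition state C2-O9 should be well formed but clearly longer than in the product. C2-Cl1 should be clearly stretched, with chloride only partly departed.

Now the calculation. The energies and structures were obtained with OrbMol v2 (a neural network potential). For everything below, numbers mean gas-phase free energy (298 K, 1 atm, low modes treated after Grimme), counted from the complex of the two partners. The two sides of the step are separated by a reaction energy of -23.7 kcal/mol from start to end of the path, where the products lie together as one complex. The height of the saddle point comes as a barrier of 5.4 kcal/mol. The blind guess of 15.0 kcal/mol for the barrier turned out 9.6 kcal/mol too high. The barrier is counted from a single arrangement and conformer of the partners, and a lower one may exist.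

On to the geometry, with the bond to oxygen. The saddle point has C2-O9 measuring 1.94 Å in the transition state, set beside C2-O9 at 1.34 Å at the path's end. The blind forecast of 1.85 Å for C2-O9 in the transition structure turned out 0.09 Å too short.

Charges and Wiberg bond orders were computed with GFN2-xTB. The same picture carries a bond order of 0.34 for C2-O9 at the saddle point, along with a bond order of 1.24 for C7-O9. The 4-fluorophenoxide has given up electron density at the transition state, and the substrate has taken up electron density at the saddle point.

The bond to chlorine is the remaining item, and at the saddle point it has a bond order of 0.91 for C2-Cl1 at the saddle point. Its lengths are a C2-Cl1 distance of 1.73 Å at the start of the path, next to a C2-Cl1 distance of 1.77 Å at the transition state. The forecast of 2.00 Å for C2-Cl1 was 0.23 Å too long. The potential approximates ωB97M-V with def2-TZVPD. To agree with DFT on similar steps, the energy of the saddle point was lowered by three tenths of a kcal/mol.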